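Student: Two molecules become one ring in this step; which bonds change, and what does the calculation say of the step as a whole?

Tutor: Look at the groups on the reacting atoms in `CC(=O)[N-:2][N+:6](C)=[CH2:7].N#C[CH:5]=[CH2:4]>>CC(=O)[N:2]1[N:6](C)[CH2:7][C@@H:5](C#N)[CH2:4]1`: an acetyl group sits on N2, a methyl group sits on N6, and a cyano group sits on C5, while C7 and C4 are methylene carbons. As drawn, from left to right, this step is a 1,3-dipolar cycloaddition of an azomethine imine to an alkene. Let us take the molecules one at a time. The first, `[CH2:7]=[N+:6](C)[N-:2]C(C)=O`, is the azomethine imine. It is neutral overall and is drawn with two formal charges, minus on N2 and plus on N6, and N6 carries a double bond to C7. The second, `[CH2:4]=[CH:5]C#N`, is the alkene, with its double bond between C5 and C4. On the product side stands `CC(=O)[N:2]1[CH2:4][C@H:5](C#N)[CH2:7][N:6]1C`, one neutral molecule built on a five-membered ring of two nitrogens and three carbons. Now the bonds. The new bond C7-C5 joins a methylene end to the carbon with the cyano group. The new bond N2-C4 joins the nitrogen with the acetyl group to the other methylene end. C7-N6 drops to a single bond, and C5-C4 drops to a single bond. The formal charges on N2 and N6 are gone in the drawn product. C5 is drawn there with a defined configuration.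

A reaction energy here is the product side's energy less the reactant side's, taken between the separate, relaxed molecules of the two sides; the class is one in which two molecules become one; the geometries, the harmonic frequencies and the energies all come from one level, B3LYP-D3(BJ)/def2-SVP in the gas phase. This step's reaction energy is -45.8 kcal/mol in electronic energy and -41.0 kcal/mol with zero-point energy: a correction of +4.8 kcal/mol. The correction is a change in zero-point energy, the energy that every vibration keeps even at absolute zero: two molecules end as one, so free motion has turned into further vibrations, and the product side holds more zero-point energy. Taking every class together, over 22,029 computed steps in which two molecules become one, none larger than 28 non-hydrogen atoms, the median of the corrections is +4.5 kcal/mol and four in five fall between +3.4 kcal/mol and +5.6 kcal/mol; a step of an unknown class can go by this: add 4.5 kcal/mol to its electronic reaction energy, give or take 1.1 kcal/mol. That count is mostly of cycloadditions, though, and a whole class of any kind can lie outside its margin. Counting this class alone, 238 steps give a median correction of +4.7 kcal/mol, four in five between +4.3 kcal/mol and +5.1 kcal/mol; the step told here stands inside that range. The reaction energy with zero-point energy of a further step of this class is estimated by its electronic reaction energy plus 4.7 kcal/mol, the margin being 0.4 kcal/mol, that range's farthest reach from its median; such a margin covers the correction alone and says nothing of how accurate either reaction energy is. This step by the coarser rule: -41.3 kcal/mol, against -41.0 kcal/mol from the calculation, a gap of 0.3 kcal/mol, inside that rule's margin of 1.1 kcal/mol. With the class's median instead, -45.8 kcal/mol plus 4.7 kcal/mol makes -41.1 kcal/mol, 0.1 kcal/mol away from the computed -41.0 kcal/mol, inside the class's margin of 0.4 kcal/mol; here the class's rule comes nearer.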